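`C=[CH:7][C@@:6]1([CH3:4])[C@H:1]([C:8](=C)COC(=O)c2cccnc2)[CH2:9][C@H:5]([C:10](=C)C)[CH2:2][CH2:3]1`

The molecule contains a cyclohexane ring and a pyridine ring, joined by an open chain that runs from ring carbon C1 through C8, a methylene carbon, an ester oxygen and a carbonyl carbon: `C=[CH:7][C@@:6]1([CH3:4])[C@H:1]([C:8](=C)COC(=O)c2cccnc2)[CH2:9][C@H:5]([C:10](=C)C)[CH2:2][CH2:3]1`. The carbonyl carbon sits on the pyridine ring at a carbon once removed from the ring nitrogen, and C8 also bears a terminal methylene through a double bond. Both energies and geometries rest on the neural network potential OrbMol v2. The atoms in motion are those of the saturated ring, C6-C3-C2-C5-C9-C1. What happens here is a cyclohexane ring leaving its chair. C6 is a quaternary centre carrying the methyl carbon C4 and the vinyl group that begins at C7. Its ring neighbour C1 carries the ester side chain through C8. C5, directly across the ring from C6, carries an isopropenyl group through C10, a carbon that also holds a terminal methylene and a methyl group. C9 is a methylene carbon between C1 and C5, and the methylene carbons C2 and C3 complete the ring between C5 and C6. The drawing fixes the configuration at C1, C5 and C6, yet it gives the ring no shape. Which way do the groups on these carbons point in the chair? Is this chair the better of the pair? What form does the ring reach, how puckered is it along the way, and what does the passage cost? The reading begins with the substituents. In the chair, C7 on C6 is equatorial, C4 on C6 is axial, C10 on C5 is equatorial and C8 on C1 is equatorial. The path starts from this chair, which need not be the lower one. A chair lies at the start and a twist-boat at the end. The total pucker of the ring reads 0.58 Å at the top, against 0.58 Å in the chair and 0.79 Å in the twist-boat. Counting starts at the starting form, with gas-phase electronic energy, where nothing else is named. The passage crosses a saddle point 10.5 kcal/mol above the start in electronic energy and carries a free energy barrier of 11.4 kcal/mol at 298 K (low modes after Grimme). The barrier is that of a single starting conformer. The step ends 3.2 kcal/mol above its start in electronic energy. In free energy at 298 K the end lies at 4.0 kcal/mol against the start. The potential aims to copy ωB97M-V/def2-TZVPD. The twist-boat faces a return barrier of 7.3 kcal/mol in electronic energy. The step stops short of the inverted chair, which was left out.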